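In `[H]/N=[C:2](/O)[C:5]([OH:6])=[C:7](C)C>>[H]/N=[C:2](/O)[C:7](C)(C)/[C-:5]=[O+:6]/[H]`, C2-C7 has to be made and C5-C2 has to be broken. A carbon-carbon bond forms, a carbon-carbon bond breaks, a carbon-oxygen single bond becomes a double bond and a carbon-carbon double bond becomes a single bond: this pattern the step shares with the other members of its class, steps that start from one molecule, all from a public data set, all recomputed alike. For the class it counts which bonds change and which of them share an atom, nothing else in the molecule; no member has more than 10 non-hydrogen atoms.

The reactant is an open-chain enol that carries no formal charge. C5 has three neighbours: C2, the hydroxyl oxygen O6 and C7, to which it is joined by a double bond. C7 bears two methyl groups and no hydrogen. C2 bears a second hydroxyl group and a double bond to a nitrogen that holds one hydrogen. C2 and C7 are not joined in the reactant; each is a neighbour of C5, so the new bond links two atoms that share that neighbour. In the same step, C5-O6 rises to a double bond and C5-C7 drops to a single bond. In the product, C7 has four carbon neighbours: C2, C5 and the two methyl carbons. C5 now has two neighbours, C7 and O6, and bears a formal negative charge, while O6 bears a hydrogen and a formal positive charge. At the saddle point, three of the four labelled atoms form a ring and the other labelled atom lies outside it.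

Barriers from the minimum at the reactant end of the path, in electronic energy, in the gas phase, on geometries optimised at B3LYP-D3(BJ)/def2-SVP. This step's barrier is 66.4 kcal/mol at B3LYP/def2-SVP and 65.8 kcal/mol at B3LYP-D3(BJ)/def2-SVP: it moves by -0.6 kcal/mol. That move has a median of -0.4 kcal/mol in its class (73 steps computed alike) and runs from -0.9 kcal/mol to +0.3 kcal/mol in eight of ten: this step lies inside that span. The class's median move is small, -0.4 kcal/mol, so it is the allowance that counts; for a next step computed alike expect the barrier at B3LYP-D3(BJ)/def2-SVP within 0.7 kcal/mol of its barrier at B3LYP/def2-SVP plus the class's median: eight of ten or more of the counted steps lay inside. Left as it stands, this step's 66.4 kcal/mol at B3LYP/def2-SVP lies 0.6 kcal/mol from its barrier at B3LYP-D3(BJ)/def2-SVP; the sum with the median, 66.0 kcal/mol, is 0.2 kcal/mol off, within the allowance. The 73 steps counted include this step.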